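`CN1[CH2:9][CH:5]=[C:6](Cl)[CH2:7]1>>Cn1[cH:9][cH:5][c:6](Cl)[cH:7]1.[H][H]`

`CN1[CH2:9][CH:5]=[CH:6][CH2:7]1>>Cn1[cH:9][cH:5][cH:6][cH:7]1.[H][H]`

Each of the two reactions drawn here, read from left to right, is a loss of dihydrogen from a five-membered ring (a 1,4-elimination across the ring).

The ring is the same in the chloro member and the hydrogen member: five atoms, namely a nitrogen bearing a methyl group and four carbons, with C9 and C7 each bonded to the nitrogen and a double bond between C5 and C6. The same changes occur in both: C7-H7 breaks, H9-C9 breaks and H9-H7 forms. C9-C5 rises to a double bond, C6-C7 rises to a double bond, and C5-C6 drops to a single bond. The members differ at C6, which carries a chlorine atom in the chloro member and a hydrogen atom in the hydrogen member. This group sits next to a reacting atom: C6 is bonded directly to C7, and C5 stands between C6 and C9. Each reaction gives dihydrogen and a pyrrole ring with the methyl group on nitrogen; C6 retains its group in the product.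

The zero of both barriers is the reactant at its lowest located minimum; the numbers compared are electronic energies at B3LYP-D3(BJ)/def2-SVP; the geometries come from the gas phase for both media; gaps of 1.0 kcal/mol or less are left uncalled.

The barriers in the gas phase are 46.9 kcal/mol for the chloro member and 45.2 kcal/mol for the hydrogen member; the hydrogen member's is the lower by 1.7 kcal/mol.

The chloro member's barrier stands at 46.3 kcal/mol and the hydrogen member's at 44.5 kcal/mol in a conductor-like polarizable continuum model of toluene: the two lie 1.8 kcal/mol apart, and the hydrogen member has the lower barrier.

The chloro member's barrier moves by -0.6 kcal/mol from the gas phase to the conductor-like model of toluene, the hydrogen member's by -0.7 kcal/mol; the gap, the hydrogen member's barrier less the chloro member's, goes from -1.7 kcal/mol to -1.8 kcal/mol: a move of 0.1 kcal/mol.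

Taking the counted pairs of the class together, 245 pairs of 213 reactions, the median size of a barrier's move is 0.3 kcal/mol, that of a gap's move 0.1 kcal/mol; 0.1 kcal/mol or less is the move of eight gaps in ten; the order that is called in the gas phase, in 72 pairs, stands in the conductor-like model of toluene in 64, is turned round in none and is too close to call in 8; this pair is one of those counted.

If a further pair of this class is in question, carry the gap over from the gas phase to the conductor-like model of toluene unchanged and allow 0.1 kcal/mol, which covers eight cases of ten; a single barrier is another matter: its median move, 0.3 kcal/mol, is at least twice the gap's, 0.1 kcal/mol; none of these numbers says how accurate the continuum model is.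

The gap of this pair moves by 0.1 kcal/mol, which lies within the 0.1 kcal/mol that covers eight cases of ten; the pair's order holds: the hydrogen member has the lower barrier in the gas phase and in the conductor-like model of toluene.

How often such an estimate holds was counted on some computed cases of the class; for further cases it may hold less often.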